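Look at the open chain `C/[CH:1]=[C:8](C)/[CH:4]=[C:5](/N)O` before anything else. What sits on the reacting atoms? C1 is a chain end that carries a methyl group and a hydrogen. C8 next to it carries a methyl group of its own. C4 bears only a hydrogen, and C5, the other chain end, holds both an amino group and a hydroxyl group. The four carbons run in a row, with double bonds drawn at both ends of the row.

Now look at the product, `C[C@H:1]1[C@@:5](N)(O)[CH:4]=[C:8]1C`. What has happened? The two chain ends are joined: C5-C1 forms. C5-C4 drops to a single bond, C8-C1 drops to a single bond, and C8-C4 rises to a double bond. At the saddle point the reacting atoms form a ring of four atoms, with C1, C8, C4 and C5 as its members.

You will want an energy next, and an energy always belongs to a level. For everything I quote, the level is B3LYP-D3(BJ)/def2-SVP in the gas phase and the energies are given in electronic energy, unless something else is named; a barrier is counted from the minimum at the reactant end of the path. The saddle point and the minima on both sides of it were optimised at that level, and every other level is a single point on those same geometries.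

That leaves you with three questions. How much does the dispersion term matter to the climb? How much does the barrier move when you go to the other level with its other basis set? And how high is the barrier at each of the three levels?

Take the shifts as the opening move. The calculation gives the dispersion answer directly: at B3LYP-D3(BJ)/def2-SVP, in electronic energy, the D3(BJ) dispersion term moves the barrier, counted from the minimum at the reactant end of the path, by 0.7 kcal/mol, which counts as about the same. For the change of level, the calculation finds that going from B3LYP-D3(BJ)/def2-SVP to M06-2X/def2-TZVP//B3LYP-D3(BJ)/def2-SVP, in electronic energy in the gas phase, raises the barrier, counted from the minimum at the reactant end of the path, by 1.6 kcal/mol.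

And the barriers themselves? The calculation finds that on the geometries optimised at B3LYP-D3(BJ)/def2-SVP, the saddle point's and those of the minima on both sides, the barrier in electronic energy above the minimum at the reactant end of the path in the gas phase comes to 43.4 kcal/mol at B3LYP-D3(BJ)/def2-SVP, 44.1 kcal/mol at B3LYP/def2-SVP and 45.0 kcal/mol at M06-2X/def2-TZVP.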